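`C[C@@H:3](c1ccccc1)/[CH:4]=[CH:2]\[CH:1]=[CH2:9]>>C/[C:3](c1ccccc1)=[CH:4]\[CH:2]=[CH:1]/[CH3:9]`

`CO[C@@H:3](C)/[CH:4]=[CH:2]\[CH:1]=[CH2:9]>>CO/[C:3](C)=[CH:4]/[CH:2]=[CH:1]\[CH3:9]`

The pair shown is made of two reactions of a single class: from left to right as drawn, a [1,5]-sigmatropic hydrogen shift each time.

One group is changed between the two reactions: the phenyl member has a phenyl ring on C3 where the methoxy member has a methoxy group, bound to C3 through its oxygen. On the left-hand side of each reaction, C3 is a saturated carbon carrying H3, a methyl group, the varied group and C4. C4 starts an open chain of four carbons, C4, C2, C1 and C9, with double bonds at C4-C2 and C1-C9, and C9 is a methylene end. On the right-hand side, the former H3 stands on C9, which is now the carbon of a methyl group. For both members the right-hand side has the H3-C9 bond, which the left-hand side lacks, and the H3-C3 bond is gone. C3-C4 rises to a double bond and C2-C1 rises to a double bond, while C4-C2 drops to a single bond and C1-C9 drops to a single bond. The varied group sits directly on C3, one of the atoms whose bonds change, on each side: on the left on the carbon that holds H3, on the right on a carbon of the C3-C4 double bond.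

The level B3LYP-D3(BJ)/def2-SVP and electronic energy are common to the four reaction energies; in the solvent model no structure is relaxed again: reactants and products stand as optimised in the gas phase; lower means more negative or less positive, and a lower member is named only where the two differ by more than 1.0 kcal/mol; a reaction energy is, for both members, the difference between the reactant and the product, each at its lowest located minimum, left-hand side subtracted from right-hand side.

The phenyl member's reaction energy in the gas phase amounts to -7.4 kcal/mol, the methoxy member's to -9.3 kcal/mol: the methoxy member is lower in reaction energy by 1.9 kcal/mol.

The reaction energies in a conductor-like polarizable continuum model of toluene are -7.4 kcal/mol (the phenyl member) and -9.6 kcal/mol (the methoxy member); the two differ by 2.2 kcal/mol, with the methoxy member the lower.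

Run the methoxy member's reaction forwards and the phenyl member's backwards, on paper: the energy of that exchange is the methoxy member's reaction energy less the phenyl member's.

Putting the conductor-like model of toluene in place of the gas phase shifts the phenyl member's reaction energy by 0.0 kcal/mol and the methoxy member's by -0.3 kcal/mol; the difference reads -1.9 kcal/mol in the gas phase and -2.2 kcal/mol in the conductor-like model of toluene and so changes by 0.3 kcal/mol.

In this class, where 146 pairs of 105 reactions are counted, one reaction energy shifts by 0.2 kcal/mol and a pair's difference by 0.2 kcal/mol (median sizes); in eight pairs out of ten the difference changes by 0.4 kcal/mol at most; 81 pairs can be ranked in the gas phase, and in the conductor-like model of toluene the ranking is unchanged in 71, reversed in none and lost, as too close, in 10; that count includes this pair.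

Given a further pair from this class, carry the difference in the gas phase over unchanged; eight times out of ten the difference in the conductor-like model of toluene lies within 0.4 kcal/mol of that; of the 81 ranked pairs the ranking survives in 71; in this class one reaction energy alone shifts no more than a difference changes: 0.2 kcal/mol against 0.2 kcal/mol in the median; whether the continuum model is right in itself, these counts do not say.

For this pair the rule is off by 0.3 kcal/mol, a miss within the 0.4 kcal/mol that covers eight pairs in ten; and the methoxy member keeps the lower reaction energy from the gas phase to the conductor-like model of toluene.

How often such an estimate holds was counted on some computed cases of the class; for further cases it may hold less often.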